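Someone handed this step blind can see the structures and the bonds that change, and can see no number from the calculation: no energy, no length, no bond order. The step is drawn as `CC/[CH:1]=[N+:3](/C)[CH2-:4].COC[CH:5]=[CH2:8]>>CC[C@H:1]1[N:3](C)[CH2:4][C@@H:5](COC)[CH2:8]1`. The step drawn here, read from left to right, is a 1,3-dipolar cycloaddition of an azomethine ylide to an alkene. Partner A is `[CH2-:4]/[N+:3](C)=[CH:1]\CC`, which bears C1, N3 and C4, and partner B is `[CH2:8]=[CH:5]COC`, which bears C5 and C8. In partner A, C1 carries an ethyl group and a hydrogen, N3 carries a methyl group and a formal positive charge, and C4 is a methylene end with a formal negative charge. In partner B, C5 carries a methoxymethyl group and C8 is a bare methylene end. Two bonds form, C1-C8 and C4-C5, and they close a ring of five atoms: C1, N3, C4, C5 and C8. C1-N3 drops to a single bond, and C8-C5 drops to a single bond.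

The forecaster reasoned that an ylide with no stabilising ester or aryl group would be a reactive dipole. It judged that the methoxymethyl group would neither withdraw nor donate strongly and would leave the alkene essentially unactivated. The forecaster concluded that this pairing should face a barrier above that of an electron-poor alkene and should stay within reach. The forecaster argued that C4 would be the unencumbered and more carbanion-like end of the dipole. It reasoned that the ethyl group on C1 would hold C1-C8 back a little. It expected C4-C5 to run slightly ahead of C1-C8 at the saddle point. The forecaster pictured both new bonds as started and still some way from full length, and it concluded that the transition state would sit centrally between complex and product.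

The calculation locates an exo saddle point with a single imaginary frequency of 239i cm-1. How high does it stand? Unless the sentence names something else, read every energy as free energy (harmonic, 1 atm) at ωB97M-V/def2-TZVP on geometries from B3LYP-D3(BJ)/def2-SVP in the gas phase and every barrier as measured from the complex of the two partners. One set of structures, the saddle point and the minima on both sides as optimised at B3LYP-D3(BJ)/def2-SVP, gives a barrier in free energy (harmonic, 1 atm) above the complex of the two partners in the gas phase of 5.0 kcal/mol at B3LYP-D3(BJ)/def2-SVP, 6.3 kcal/mol at B3LYP/6-31G(d), 4.3 kcal/mol at B3LYP-D3(BJ)/6-31G(d), 6.7 kcal/mol at B3LYP-D3(BJ)/def2-TZVP and 6.8 kcal/mol at ωB97M-V/def2-TZVP. The blind forecast of 19.0 kcal/mol for the barrier in free energy (harmonic, 1 atm) above the complex of the two partners at ωB97M-V/def2-TZVP//B3LYP-D3(BJ)/def2-SVP in the gas phase came out 12.2 kcal/mol too high. Beyond the saddle point the path ends in the product, with a -58.8 kcal/mol reaction energy in free energy (harmonic, 1 atm) between the minima at the two ends of the path at ωB97M-V/def2-TZVP//B3LYP-D3(BJ)/def2-SVP in the gas phase.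

What does the climb pay for? Reshaping each partner comes at a cost: the electronic distortion energy of partner A at B3LYP-D3(BJ)/def2-SVP in the gas phase, 6.8 kcal/mol, is larger than that of partner B, 4.9 kcal/mol. The same geometry holds an electronic interaction energy of -16.4 kcal/mol between the two distorted partners at the transition state at B3LYP-D3(BJ)/def2-SVP in the gas phase.

Which frontier orbitals face each other? The pair on the side of partner A consists of the HOMO of partner A at -4.1 eV at B3LYP-D3(BJ)/def2-SVP and the LUMO of partner B at 0.5 eV at B3LYP-D3(BJ)/def2-SVP. The gap from the HOMO of partner A to the LUMO of partner B at B3LYP-D3(BJ)/def2-SVP, 4.6 eV, is smaller than the gap from the HOMO of partner B to the LUMO of partner A at B3LYP-D3(BJ)/def2-SVP, 6.9 eV. The charges are IAO charges and the bond orders are of Wiberg's kind, in the IAO basis, at B3LYP-D3(BJ)/def2-SVP. In the charges, partner A has given up 0.13 e of charge at the transition state, and partner B has taken up 0.13 e of charge at the transition state.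

How close have the reacting carbons come at the saddle point? The optimised structure has C1-C8 measuring 2.51 Å at the transition state, and the forecast of 2.33 Å for C1-C8 came out 0.18 Å too short. Turning to the other new bond, the geometry shows C4-C5 measuring 2.52 Å; the forecast of 2.22 Å for C4-C5 came out 0.30 Å too short. The product has C1-C8 measuring 1.56 Å at the product end of the path and C4-C5 measuring 1.56 Å.

Bond orders tell how much of each bond exists on the way. The saddle point has C1-C8 with a bond order of 0.23 at the transition state and C4-C5 with a bond order of 0.23. Among the bonds of the two partners, the same structure has C1-N3 with a bond order of 1.33, C4-N3 with a bond order of 1.32 and C8-C5 with a bond order of 1.70. In the motion along the path, of the stretching of the two forming bonds in the imaginary mode, C1-C8 makes up 45%. The calculation assigns a synchronicity of 0.99 at the transition state, and C1-C8 and C4-C5 are about equally far along at the transition state. On average the two forming bonds stand at 20% of their change in bond order at the transition state. The blind forecast that the transition state would be central does not hold: the saddle point is early.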